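Start with what is drawn. The reactant `[H]/N=C(/N)[N:7]([OH:8])[CH3:1]` has one central nitrogen, N7, that carries three groups: a methyl group at C1, a hydroxyl group through O8, and the carbon of an amidine unit with its own imine and amino nitrogens. H1 is one of the methyl hydrogens and H8 is the hydroxyl hydrogen. On the product side stand `[H]/N=C(/N)[N+:7]([O-:8])=[CH2:1]` and `[H][H]`. C1-H1 breaks, O8-H8 breaks, and H8-H1 forms. C1-N7 rises to a double bond. N7 ends up with a formal positive charge and O8 with a formal negative one. The reacting atoms C1, N7, O8, H8 and H1 make up a ring of five atoms at the transition state.

What would a chemist make of this with the structures alone? The forecaster pictured a hydride leaving carbon and meeting a proton leaving oxygen. It reasoned that the lone pair on N7 would push toward C1 and make H1 hydridic as its bond lengthens. The forecaster thought that this polarisation makes a joint departure possible but would leave it costly. It reasoned that two strong bonds to hydrogen are given up for the new bond between the hydrogens and a new pi bond, so the transition state should come late. In the forecaster's view the amidine carbon competes for the lone pair on N7 and would do nothing much to help the barrier. With no solvent to cushion the separating charges, the barrier was expected to be very high. For the sequence, the forecaster expected the bond from carbon to hydrogen to loosen at the start, then the hydroxyl bond to stretch, and only afterward the two hydrogens to settle at their final distance. The whole event should pass over one saddle in a single continuous motion.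

Now to the computed path, from the reactant end to the product end. A word on conventions: energies are given in electronic energy at B3LYP-D3(BJ)/def2-SVP in the gas phase, unless something else is named, and a barrier is counted from the minimum at the reactant end of the path. Also, the bond orders are of Wiberg's kind, in the IAO basis.

On the climb, the thing to look at is the gap between the two hydrogens and the two bonds that still tie them to the skeleton: at 26% of the stretch of the path in which the bonds change the electronic energy at B3LYP-D3(BJ)/def2-SVP in the gas phase is 46.9 kcal/mol above the minimum at the reactant end of the path, with H8-H1 at 1.15 Å (bond order 0.27), C1-H1 at 1.51 Å (0.61), O8-H8 at 1.22 Å (0.60).

Where does the top of the hill sit? The calculation finds that the transition state lies at 42% of the stretch of the path in which the bonds change. On its position, the blind forecast that the transition state would be late does not hold: judged by how far the bond changes have come, the transition state is central.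

How high is it? The path's own top gives a barrier of 53.5 kcal/mol in electronic energy above the minimum at the reactant end of the path at B3LYP-D3(BJ)/def2-SVP in the gas phase. A single-point energy on the same geometries gives a barrier of 60.6 kcal/mol in electronic energy above the minimum at the reactant end of the path at ωB97M-V/def2-TZVP//B3LYP-D3(BJ)/def2-SVP in the gas phase. The blind forecast of 62.0 kcal/mol for the barrier in electronic energy above the minimum at the reactant end of the path at B3LYP-D3(BJ)/def2-SVP in the gas phase came out 8.5 kcal/mol too high.

Do the bonds go one by one? For the methyl hydrogen and its new partner, along the path C1-H1 and H8-H1 change together. As to the hydroxyl bond, the blind forecast that O8-H8 would change before H8-H1 along the path stays open: the calculation does not settle it. Regarding the overall form of the path, the forecast that the path would run in one stage holds: the path runs in one stage.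

What remains is the product end, where the question is how far the new molecule of hydrogen stands from C1 and O8: at 99% of the stretch of the path in which the bonds change the electronic energy at B3LYP-D3(BJ)/def2-SVP in the gas phase is 38.3 kcal/mol above the minimum at the reactant end of the path, with H8-H1 at 0.79 Å (bond order 0.92), C1-H1 at 2.28 Å (0.04), O8-H8 at 1.91 Å (0.07).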